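`C[Si](C)(C)O[C@:8]1(C)[CH2:1][CH:6]=[N:5]1`

Exam question: how high is the barrier of the step below, and which numbers can stand under that one word?

Answer: C8 carries a methyl group and a trimethylsilyloxy group, and its ring neighbours are the methylene carbon C1 and the nitrogen N5. C6 bears one hydrogen, is doubly bonded to N5 and is also joined to C1. The drawn reactant has a four-membered ring, and the silicon stands outside that ring, attached through the oxygen on C8. The step is `C[Si](C)(C)O[C@:8]1(C)[CH2:1][CH:6]=[N:5]1>>C[Si](C)(C)O/[C:8](C)=[N:5]/[CH:6]=[CH2:1]`. The step drawn here, read from left to right, is a four-electron ring opening of a 1-azetine. C1-C8 breaks, and the ring is gone in the product. C6-N5 drops to a single bond. C1-C6 rises to a double bond, and N5-C8 rises to a double bond. The methylene carbon C1 ends as the terminal carbon of a vinyl group on N5, and C8 keeps both its methyl group and its trimethylsilyloxy group.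

Three questions stand open. How high is the saddle point, and from which minimum is that height counted? What does the height become when the geometries stay as they are and the energy is recomputed by other methods? Where does the step lead once the saddle point is passed?

A barrier is a difference, so its reference comes ahead of its value. The level is ωB97M-V/def2-TZVP//B3LYP-D3(BJ)/def2-SVP in the gas phase and the energies are given in electronic energy, unless something else is named; a barrier is counted from the reactant at its lowest located minimum. The saddle point of this step carries a 26.7 kcal/mol barrier in electronic energy above the reactant at its lowest located minimum at ωB97M-V/def2-TZVP//B3LYP-D3(BJ)/def2-SVP in the gas phase. A second starting point is the minimum that the path itself reaches on the reactant side. From there the climb comes out as a 26.7 kcal/mol barrier in electronic energy above the minimum at the reactant end of the path at ωB97M-V/def2-TZVP//B3LYP-D3(BJ)/def2-SVP in the gas phase.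

Now the methods, on unchanged geometries. Set side by side, the barrier in electronic energy above the reactant at its lowest located minimum in the gas phase, always with the saddle point and the minima on both sides as optimised at B3LYP-D3(BJ)/def2-SVP, comes to 23.2 kcal/mol at B3LYP-D3(BJ)/def2-SVP, 24.1 kcal/mol at B3LYP-D3(BJ)/6-31G(d), 26.4 kcal/mol at M06-2X/6-311+G(d,p), 24.9 kcal/mol at PBE0-D3(BJ)/def2-TZVP and 26.7 kcal/mol at ωB97M-V/def2-TZVP. Each method can also be held against the level of the geometry itself. The pair that shares a functional comes first: in electronic energy in the gas phase, the change from B3LYP-D3(BJ)/def2-SVP to B3LYP-D3(BJ)/6-31G(d)//B3LYP-D3(BJ)/def2-SVP moves the barrier, counted from the reactant at its lowest located minimum, by 0.9 kcal/mol, which counts as about the same. Next, in electronic energy in the gas phase, the change from B3LYP-D3(BJ)/def2-SVP to M06-2X/6-311+G(d,p)//B3LYP-D3(BJ)/def2-SVP raises the barrier, counted from the reactant at its lowest located minimum, by 3.2 kcal/mol. The remaining comparison runs the same way: in electronic energy in the gas phase, the change from B3LYP-D3(BJ)/def2-SVP to PBE0-D3(BJ)/def2-TZVP//B3LYP-D3(BJ)/def2-SVP raises the barrier, counted from the reactant at its lowest located minimum, by 1.7 kcal/mol.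

The step shows a reaction energy of -18.4 kcal/mol in electronic energy between the minima at the two ends of the path at B3LYP-D3(BJ)/def2-SVP in the gas phase. The same step has a reaction energy of -13.4 kcal/mol in electronic energy between the minima at the two ends of the path at ωB97M-V/def2-TZVP//B3LYP-D3(BJ)/def2-SVP in the gas phase.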